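We start at the board with what sits around the reacting atoms. We write the step as drawn: `O=c1o[cH:1][cH:9][cH:5][c:2]1F.c1coc([C:3]#[CH:6])c1>>O=C1O[C@H:1]2[CH:9]=[CH:5][C@:2]1(F)[C:3](c1ccco1)=[CH:6]2`. In the left-hand ring, C2 carries the fluorine and stands next to the ring carbonyl. C1 is bonded to the ring oxygen and carries a hydrogen. Between these two ends run C9 and C5, each with one hydrogen. On the alkyne, C3 carries the furan ring and C6 carries a hydrogen.

Now we connect the two drawings. C2-C3 forms and C1-C6 forms, so two new bonds join the molecules. C5-C9 rises to a double bond, while C2-C5 and C9-C1 drop to a single bond. In the product, the carbonyl and the ring oxygen remain as a bridge between C1 and C2, and a double bond joins C3 and C6.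

The step drawn here, read from left to right, is a Diels-Alder reaction of a 2-pyrone with an alkyne.

From the structures, one would expect the alkyne to be a sluggish partner because its linear triple bond would have to bend. The forecaster reasoned that the fluorine on C2 would ease pyramidalization at that end. It also expected the furan ring to give some activation. The forecaster judged that these two aids would offset the cost of bending in part. For the whole step, the forecaster reasoned that two new sigma bonds would pay for one alkyne pi bond and the conjugation of the ring. It thought the bridged bicyclic product would carry a cost of its own, and it expected that cost to take back part of the gain.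

Before we write any energy on the board, we fix the convention. The level is ωB97M-V/def2-TZVP//B3LYP-D3(BJ)/def2-SVP in the gas phase and the energies are given in electronic energy, unless something else is named; a barrier is counted from the separated molecules.

For the climb to the saddle point, the calculation finds a 21.4 kcal/mol barrier in electronic energy above the separated molecules at ωB97M-V/def2-TZVP//B3LYP-D3(BJ)/def2-SVP in the gas phase. The blind forecast of 26.0 kcal/mol for the barrier in electronic energy above the separated molecules at ωB97M-V/def2-TZVP//B3LYP-D3(BJ)/def2-SVP in the gas phase lies 4.6 kcal/mol over the calculated value.

Now we keep the structures and change the method. On the geometries optimised at B3LYP-D3(BJ)/def2-SVP, the saddle point's and those of the minima on both sides, the barrier in electronic energy above the separated molecules in the gas phase comes to 14.3 kcal/mol at B3LYP-D3(BJ)/def2-SVP, 18.2 kcal/mol at B3LYP-D3(BJ)/def2-TZVP, 12.3 kcal/mol at PBE0-D3(BJ)/def2-SVP, 15.3 kcal/mol at PBE0-D3(BJ)/def2-TZVP and 21.4 kcal/mol at ωB97M-V/def2-TZVP. We compare each of these with the method that produced the geometries. Set against B3LYP-D3(BJ)/def2-SVP, B3LYP-D3(BJ)/def2-TZVP//B3LYP-D3(BJ)/def2-SVP raises the barrier, counted from the separated molecules, by 3.9 kcal/mol, both in electronic energy in the gas phase. Set against B3LYP-D3(BJ)/def2-SVP, PBE0-D3(BJ)/def2-SVP//B3LYP-D3(BJ)/def2-SVP lowers the barrier, counted from the separated molecules, by 2.0 kcal/mol, both in electronic energy in the gas phase. Set against B3LYP-D3(BJ)/def2-SVP, PBE0-D3(BJ)/def2-TZVP//B3LYP-D3(BJ)/def2-SVP moves the barrier, counted from the separated molecules, by 1.0 kcal/mol, which counts as about the same, both in electronic energy in the gas phase.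

That leaves the far side of the saddle point, where the step ends in the bridged product. The step has a reaction energy in electronic energy between the minima at the two ends of the path at ωB97M-V/def2-TZVP//B3LYP-D3(BJ)/def2-SVP in the gas phase that comes to -34.0 kcal/mol. It also has a reaction energy in electronic energy between the minima at the two ends of the path at B3LYP-D3(BJ)/def2-SVP in the gas phase that comes to -29.6 kcal/mol. We also find a reaction energy in electronic energy between the separate, relaxed molecules of the two sides at ωB97M-V/def2-TZVP//B3LYP-D3(BJ)/def2-SVP in the gas phase that comes to -42.7 kcal/mol. The blind forecast of -24.0 kcal/mol for the reaction energy in electronic energy between the separate, relaxed molecules of the two sides at ωB97M-V/def2-TZVP//B3LYP-D3(BJ)/def2-SVP in the gas phase lies 18.7 kcal/mol over the calculated value.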